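In `C[BH-:5](C)[O+:4]=[CH:2]c1cccc(F)c1>>C[B:5](C)[O:4][CH2:2]c1cccc(F)c1`, H5-C2 forms and B5-H5 breaks. The step drawn here, read from left to right, is a hydride shift from boron to carbon in the Lewis adduct of a borane and a carbonyl compound.

The reactant is the adduct of dimethylborane and an aromatic aldehyde, drawn with formal charges on neighbouring atoms. B5 carries the negative charge and has four substituents: two methyl groups, the hydrogen H5 and O4. O4 carries the positive charge and has two neighbours, B5 through a single bond and C2 through a double bond. C2 has three substituents: O4, a hydrogen of its own and the aromatic ring. That ring is a benzene ring of six carbon atoms with one fluorine, which stands meta to the ring carbon attached to C2. The reacting atoms run in a chain H5, B5, O4, C2, and H5 has to pass from the boron end of that chain to the carbon end. The two methyl groups on B5, the ring and its fluorine appear unchanged on both sides of the arrow. In the same step the B5-H5 bond breaks, the H5-C2 bond forms and C2-O4 drops to a single bond. The product is neutral, with both formal charges gone: C2 is a methylene carbon bearing the former H5, its own hydrogen and the ring, O4 has two single bonds, and B5 has three substituents, the two methyl groups and O4.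

Geometries from B3LYP-D3(BJ)/def2-SVP; on them electronic energies in the gas phase, barriers from the reactant at its lowest located minimum. The barrier of this step: 14.4 kcal/mol at B3LYP/def2-SVP; 12.7 kcal/mol at B3LYP-D3(BJ)/def2-SVP; the move, -1.7 kcal/mol. Of its class 120 steps are computed alike: for them that move has a median of -1.0 kcal/mol, and eight of ten lie between -1.9 kcal/mol and -0.5 kcal/mol: this step lies inside that span. The barrier at B3LYP/def2-SVP with the class's median added came within 0.9 kcal/mol of the barrier at B3LYP-D3(BJ)/def2-SVP in eight of ten or more of these steps: allow for as much on a next step of the class. On this step itself 14.4 kcal/mol with the median added gives 13.4 kcal/mol, 0.7 kcal/mol from the 12.7 kcal/mol at B3LYP-D3(BJ)/def2-SVP: within that allowance; taken as it is, the barrier at B3LYP/def2-SVP misses that at B3LYP-D3(BJ)/def2-SVP by 1.7 kcal/mol; this step is one of the 120 steps counted.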